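Let us start with what is on the board. Here is `CC(=O)[N-:8]/[N+:7](C)=[N:1]/C`, a chain of three nitrogens. N1 carries a methyl group, the central N7 carries a methyl group and the formal positive charge, and N8 carries an acetyl group and the formal negative charge. Its partner is `CCO[C:3]#[CH:6]`, a triple bond with an ethoxy group on C3 and a hydrogen on C6.

We can join the two ends of the chain to the two ends of the triple bond in two ways. Path 2 is `CC(=O)[N-:8]/[N+:7](C)=[N:1]/C.CCO[C:3]#[CH:6]>>CCO[C:3]1=[CH:6][N:8](C(C)=O)[N:7](C)[N:1]1C`. Here N1-C3 forms and N8-C6 forms. The nitrogen with the acetyl group ends up beside the carbon with the hydrogen, and the ethoxy group ends up beside the methyl on N1. Path 1 is `CC(=O)[N-:8]/[N+:7](C)=[N:1]/C.CCO[C:3]#[CH:6]>>CCO[C:3]1=[CH:6][N:1](C)[N:7](C)[N:8]1C(C)=O`. Here N1-C6 forms and N8-C3 forms. The acetyl group on N8 and the ethoxy group on C3 now stand on neighbouring ring atoms. Either way we draw a ring of five atoms, three nitrogens and two carbons, and N1-N7 drops to a single bond while C3-C6 drops to a double bond.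

What should the structures alone tell us? The forecaster reasoned that the ethoxy group would polarise the triple bond and leave C6 as the electron-rich end. It argued that the acetyl group would make N8 the electrophilic terminus, so C6 should bond to N8, but that premise is probably mistaken, as the electrophilic end is more likely N1. The forecaster reasoned that path 1 would force the ethoxy and acetyl groups next to each other at a forming bond. On the same view of the polarity, it thought that C3 would make a poor match with N8, with the lone pair of N8 tied up by the carbonyl. The forecaster expected that path 2 would have the lower barrier.

For the energies, unless something else is named, an energy here is an electronic energy at ωB97M-V/def2-TZVP on geometries from B3LYP-D3(BJ)/def2-SVP in the gas phase and a barrier is counted from the separated molecules. The blind forecast that path 2 would have the lower barrier does not hold: the barrier in electronic energy above the separated molecules at ωB97M-V/def2-TZVP//B3LYP-D3(BJ)/def2-SVP in the gas phase on path 1, 13.1 kcal/mol, and that on path 2, 13.5 kcal/mol, are about the same.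

What do the two saddle points look like, then? For the quantities we read from them, the charges are IAO charges and the bond orders are of Wiberg's kind, in the IAO basis, at B3LYP-D3(BJ)/def2-SVP. On path 2 the reacting atoms form a ring of five atoms at the transition state. In the computed structure of that path, N8-C6 at the transition state of path 2, 2.23 Å, is longer than N1-C3, 2.12 Å. Progress is a separate question from length, and here N1-C3 and N8-C6 are about equally far along at the transition state of path 2. We move the pen to path 1, where N1-C6 at the transition state of path 1, 2.18 Å, and N8-C3, 2.15 Å, are about the same. There too, at the transition state of path 1, N1-C6 and N8-C3 are about equally far along. Where does each saddle point sit along its path? The transition state is early in both paths.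

Now we write the charges of the four bonding atoms beside each other. For the nitrogen with the acetyl group, the charge on N8 at the transition state of path 1, -0.25 e, and that at the transition state of path 2, -0.24 e, are about the same. At the hydrogen end of the old triple bond the calculation finds -0.34 e on C6 at the transition state of path 1 and -0.31 e on C6 at the transition state of path 2. At the ethoxy end we read 0.18 e on C3 at the transition state of path 1 and 0.15 e on C3 at the transition state of path 2. The methyl end of the chain has -0.15 e on N1 at the transition state of path 1 and -0.17 e on N1 at the transition state of path 2.

The two products are different molecules, `CCOC1=CN(C(C)=O)N(C)N1C` on path 2 and `CCOC1=CN(C)N(C)N1C(C)=O` on path 1. The reaction energy in electronic energy between the separate, relaxed molecules of the two sides at ωB97M-V/def2-TZVP//B3LYP-D3(BJ)/def2-SVP in the gas phase on path 1, -70.4 kcal/mol, is higher than that on path 2, -74.0 kcal/mol.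

Next on the board goes a second pair of barriers, from the method that supplied the geometries: the barrier in electronic energy above the separated molecules at B3LYP-D3(BJ)/def2-SVP in the gas phase on path 1, 6.6 kcal/mol, and that on path 2, 6.8 kcal/mol, are about the same. Back to the main pair, with the two paths side by side: the barrier in electronic energy above the separated molecules at ωB97M-V/def2-TZVP//B3LYP-D3(BJ)/def2-SVP in the gas phase of path 2 and that of path 1 lie 0.4 kcal/mol apart, which counts as about the same. Path 1 and path 2 lie too close to name a winner.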